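The step to pin down, `N#[C:7][NH:2][CH:5]=[CH2:1]>>[H]/[N:2]=[CH:5]/[CH2:1][C:7]#N`: C1-C7 has to form and N2-C7 has to break. A class means here the same pattern of bonds that form, break or change their order, between the same elements; its members are steps of two public data sets, computed anew.

The reactant is a cyanamide with a vinyl group on its nitrogen. N2 is the hub, with three neighbours as drawn: one hydrogen, the vinyl carbon C5 and the cyano carbon C7. C5 carries one hydrogen and is double-bonded to C1, the methylene end of the vinyl group, with its two hydrogens. C7 has its triple bond to the cyano nitrogen, which bears no label and stays out of the changes. Nothing else is attached anywhere: the reactant has no ring, the vinyl group has no substituent beyond those hydrogens, and no atom carries a formal charge on either side.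

Four bonds change. C1-C7 forms, a new carbon-carbon bond between the methylene end and the cyano carbon. N2-C7 breaks, and that takes the cyano group off the nitrogen. N2-C5 rises to a double bond. C5-C1 drops to a single bond. The cyano group keeps its triple bond and ends up on C1 in place of N2, and no hydrogen changes its atom. At the saddle point the reacting atoms form a ring of four atoms: C7, N2, C5 and C1. What is new in the product is an imine: N2 now bears its hydrogen and the double bond to C5, and C1 is a methylene carbon carrying the cyano group.

Gas phase, electronic energies, barriers from the minimum at the reactant end of the path; the geometries come from B3LYP-D3(BJ)/def2-SVP. This step's barrier reads 64.2 kcal/mol at B3LYP/def2-SVP and 64.1 kcal/mol at B3LYP-D3(BJ)/def2-SVP, a move by -0.1 kcal/mol. In its class, 196 steps computed alike, the same change comes to -0.1 kcal/mol in the median and to between -1.3 kcal/mol and +0.7 kcal/mol in eight of ten: this step lies inside that span. A small median move, -0.1 kcal/mol: what counts on a next step of this class computed alike is the allowance, 1.2 kcal/mol around the barrier at B3LYP/def2-SVP with the median added: it held in eight of ten or more of these steps. For this step too the sum came within the allowance: 64.1 kcal/mol, 0.0 kcal/mol from its barrier at B3LYP-D3(BJ)/def2-SVP; with nothing added the two barriers lie 0.1 kcal/mol apart; this step is itself among the 196 steps counted.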